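`O=[C:8]=[C:9](Cl)Cl.CC(C)(c1ccoc1)[C:2]#[CH:6]`

Two chlorine atoms sit on C9 of the ketene, and a carbonyl oxygen sits on its neighbour C8; on the alkyne, C6 is the terminal carbon with its hydrogen, and C2 bears a quaternary carbon that carries two methyl groups and a furan ring, attached through a ring carbon that is not bonded to the ring oxygen: `O=[C:8]=[C:9](Cl)Cl.CC(C)(c1ccoc1)[C:2]#[CH:6]>>CC(C)(c1ccoc1)[C:2]1=[CH:6][C:8](=O)[C:9]1(Cl)Cl`.

The step drawn here, read from left to right, is a [2+2] cycloaddition of a ketene with an alkyne to a cyclobutenone.

The left side holds two separate molecules, and the right side holds one. The ketene contributes the two adjacent carbons C8 and C9, joined by a double bond, and the alkyne contributes C2 and C6, joined by a triple bond. The product carries a four-membered carbocycle. Two bonds form. The new bond C9-C2 joins the chlorine-bearing carbon of the ketene to the alkyne carbon with the quaternary substituent. The new bond C8-C6 joins the carbonyl carbon to the alkyne carbon with the hydrogen. C9-C8 drops to a single bond, and this makes C9 a saturated ring carbon. C6-C2, a triple bond in the alkyne, is a double bond in the product, and C2 and C6 are the alkene carbons of the ring. The quaternary carbon stands outside the ring as the substituent on C2, and the furan ring and the methyl groups are attached to the cyclobutenone through that one atom.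

A single level serves throughout, B3LYP-D3(BJ)/def2-SVP in the gas phase, for geometries and harmonic frequencies too; both reaction energies are differences between the separate, relaxed molecules of the two sides, product side less reactant side; the class is one in which two molecules become one; free energies are for ideal gases at 298.15 K, each species at 1 atm; the entropy term of a correction is minus that temperature times the change of entropy, so a loss of entropy gives it a plus sign.

This step has an electronic reaction energy of -61.5 kcal/mol; in free energy it stands at -44.3 kcal/mol: a correction of +17.2 kcal/mol.

By itself the entropy term is +14.5 kcal/mol: of two molecules' translation and rotation only one molecule's is left in the product; beside the entropy term stands +2.7 kcal/mol of zero-point energy and thermal enthalpy.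

Taking every class together, over 30,148 computed steps in which two molecules become one, none larger than 28 non-hydrogen atoms, the corrections have +18.1 kcal/mol as their median, and four in five of them lie from +16.0 kcal/mol to +19.8 kcal/mol; a step of an unknown class can go by the rule by the count of molecules: add 18.1 kcal/mol to its electronic reaction energy, with a margin of 2.1 kcal/mol. The margin is too narrow for some kinds of joining, though, whose correction is only about 15 kcal/mol.

The 108 steps counted for this class have their median correction at +16.4 kcal/mol, and four in five of the corrections lie between +15.1 kcal/mol and +18.1 kcal/mol; the step told here stands inside that range.

For a further step of the class: add 16.4 kcal/mol to its electronic reaction energy to obtain the one in free energy; margin 1.7 kcal/mol, that range's farthest reach from its median, which covers at least four in five of the counted steps; what the margin covers is the correction's spread, not the error of a reaction energy.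

Here the rule by the count of molecules yields -43.4 kcal/mol and the calculation -44.3 kcal/mol: a gap of 0.9 kcal/mol, inside that rule's margin of 2.1 kcal/mol.

The class's rule on this step: -61.5 kcal/mol plus 16.4 kcal/mol gives -45.1 kcal/mol, which lies 0.8 kcal/mol from the computed -44.3 kcal/mol, inside the class's margin of 1.7 kcal/mol; of the two the class's rule lands nearer.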